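How does the diazo compound `COC(=O)[C:9](C#N)=[N+:5]=[N-:1]` add to the alkene `C/[CH:6]=[CH:8]/C#N`, and how high is the barrier on the way to the ring?

Start with the ring of atoms in which the bonds change, and take it slowly. It has five members: C9, N5, N1, C8 and C6. Go around it atom by atom. C9 is joined to N5, N5 is joined to N1, N1 meets C8, C8 is joined to C6, and C6 meets C9. Three of these atoms come from the diazo compound, where C9 carries the ester group and a cyano group and N1 is the terminal nitrogen. The other two come from the alkene, where C6 bears the methyl group and C8 bears the other cyano group. The labelled reaction is `COC(=O)[C:9](C#N)=[N+:5]=[N-:1].C/[CH:6]=[CH:8]/C#N>>COC(=O)[C@:9]1(C#N)[N:5]=[N:1][C@@H:8](C#N)[C@@H:6]1C`.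

Now sort the bonds. Two bonds form, C9-C6 and N1-C8, and these are the two that close the ring. C9-N5 drops to a single bond. C6-C8, the carbon-carbon double bond of the alkene, drops to a single bond as well. N5-N1 is drawn as a double bond on both sides of the arrow. The product is `COC(=O)[C@]1(C#N)N=N[C@@H](C#N)[C@@H]1C`, a five-membered ring that holds both nitrogen atoms side by side.

That leaves several things for us to ask. How high is the barrier? Where on the path does the transition state lie? Do the two new bonds change together or one after the other? What do they look like close to the product end? And does anything stop on the way?

We need two conventions for the numbers. Unless something else is named, an energy here is an electronic energy at B3LYP-D3(BJ)/def2-SVP in the gas phase, and a barrier is counted from the complex of the two partners. Also, bond orders are Wiberg bond orders in the IAO basis and charges are IAO charges.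

Take the two gaps that have to close, between C9 and C6 and between N1 and C8. Where do those atoms stand near the reactant end? In the calculation, at 1% of the stretch of the path in which the bonds change the electronic energy at B3LYP-D3(BJ)/def2-SVP in the gas phase is 12.7 kcal/mol above the complex of the two partners, with C9-C6 at 2.64 Å (bond order 0.06), N1-C8 at 2.56 Å (0.04).

Move on along the path, and look again at the gaps between the same atoms. At 50% of that stretch the energy is 26.3 kcal/mol, with C9-C6 at 2.12 Å (bond order 0.47), N1-C8 at 2.10 Å (0.42).

How high is the top of the climb? The calculation arrives at a 26.4 kcal/mol barrier in electronic energy above the complex of the two partners at B3LYP-D3(BJ)/def2-SVP in the gas phase. Beside it stands a 29.5 kcal/mol barrier in electronic energy above the complex of the two partners at ωB97M-V/def2-TZVP//B3LYP-D3(BJ)/def2-SVP in the gas phase.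

Where does that top lie? The transition state lies at 46% of the stretch of the path in which the bonds change. How does that saddle point stand between the two ends? Judged by how far the bond changes have come, the transition state is central.

Now for the two new bonds. Do they change together or one after the other? At the transition state, C9-C6 and N1-C8 are about equally far along. Taking each bond on its own, C9-C6 reaches half of its change at 50% of the stretch of the path in which the bonds change. For the other new bond, N1-C8 reaches half of its change at 54% of that stretch.

Go on towards the product end and look at the ring once more, with the same two contacts in view. At 95% of the stretch of the path in which the bonds change the electronic energy at B3LYP-D3(BJ)/def2-SVP in the gas phase is 3.2 kcal/mol above the complex of the two partners, with C9-C6 at 1.64 Å (bond order 0.90), N1-C8 at 1.66 Å (0.85).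

And does anything stop between the two ends, at an intermediate of some kind? In the calculation, the path runs in one stage.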